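Let us walk through this rearrangement, and you will keep your eyes on the atoms as we go. Begin at the reactant end of the path, where every bond is still as drawn: `CC(C)/[CH:7]=[CH:8]/[CH2:2][O:3][C:4]#[N:1]`. Read the chain with me. An isopropyl group hangs on C7. C7 carries a double bond to C8. C8 is joined to the methylene carbon C2, which holds the oxygen O3, and O3 bears the cyano group made of C4 and N1. The product is `CC(C)[C@@H:7]([CH:8]=[CH2:2])[N:1]=[C:4]=[O:3]`. What has to happen to get there? N1-C7 forms. O3-C2 breaks. C8-C7 drops to a single bond, and C2-C8 rises to a double bond. In the cyanate end, N1-C4 drops to a double bond and C4-O3 rises to a double bond, which leaves an isocyanate group on C7 and a vinyl group beside it. Count the reacting atoms, N1, C4, O3, C2, C8 and C7: at the transition state they form a ring of six.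

Now the open questions. Where on the way does the transition state lie? Do the two bonds at the ends of the allyl unit change at the same moment, or one after the other? And how high is the climb?

Two conventions are needed along the way. For anything about bonding, the bond orders are of Wiberg's kind, in the IAO basis and the charges are IAO charges. For energies, barriers are counted from the minimum at the reactant end of the path; unless something else is named they are given in electronic energy, in the gas phase, at B3LYP-D3(BJ)/def2-SVP.

Start near the reactant end and look at two distances: the gap from the nitrogen to its target carbon, and the carbon-oxygen bond that has to go. In the computed path, at 1% of the stretch of the path in which the bonds change the electronic energy at B3LYP-D3(BJ)/def2-SVP in the gas phase is 6.0 kcal/mol above the minimum at the reactant end of the path, with N1-C7 at 2.79 Å (bond order 0.02), O3-C2 at 1.55 Å (0.76).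

Where is the top? The transition state lies at 32% of the stretch of the path in which the bonds change. By the same measure, judged by how far the bond changes have come, the transition state is early. The molecule at that summit is worth a look, with the same pair of distances in view: at 32% of the stretch of the path in which the bonds change the electronic energy at B3LYP-D3(BJ)/def2-SVP in the gas phase is 13.1 kcal/mol above the minimum at the reactant end of the path, with N1-C7 at 2.49 Å (bond order 0.16), O3-C2 at 2.05 Å (0.33). Which of the two is the one to watch there? The bond orders say that O3-C2 is further along than N1-C7 at the transition state.

How high is that summit, then? The path itself has a barrier in electronic energy above the minimum at the reactant end of the path at B3LYP-D3(BJ)/def2-SVP in the gas phase that comes to 13.1 kcal/mol. A single-point energy on the same geometries yields a barrier in electronic energy above the minimum at the reactant end of the path at ωB97M-V/def2-TZVP//B3LYP-D3(BJ)/def2-SVP in the gas phase that comes to 17.6 kcal/mol.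

Move on past the top. What you want to see now is whether the nitrogen has found its carbon, and what remains between the oxygen and the methylene group. On the product side, at 74% of the stretch of the path in which the bonds change the electronic energy at B3LYP-D3(BJ)/def2-SVP in the gas phase is 0.4 kcal/mol below the minimum at the reactant end of the path, with N1-C7 at 1.89 Å (bond order 0.60), O3-C2 at 2.53 Å (0.05).

Is there a resting place anywhere between the two ends? The calculation finds that the path has a single stage.

That leaves the question of sequence, and you can put a mark on each bond. For the bond to oxygen, O3-C2 is half changed at 26% of the stretch of the path in which the bonds change. For the bond to nitrogen, N1-C7 is half changed at 65% of that stretch. As for the sequence itself, along the path N1-C7 lags behind O3-C2.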